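`C[C:6]#[N+:7][O-:3].O=C1C=C(Cl)C(=O)[CH:2]=[CH:5]1`

As drawn, C6 of the three-atom chain carries a methyl group and is triply bonded to N7, which bears a formal positive charge; N7 is singly bonded to O3, which bears a formal negative charge. This molecule is acetonitrile oxide, `C[C:6]#[N+:7][O-:3]`. Its partner, chlorobenzoquinone, `O=C1C=C(Cl)C(=O)[CH:2]=[CH:5]1`, is a six-membered carbon ring with two ring carbonyl groups, and two ring carbons stand between them on each side. One of its two carbon-carbon double bonds carries the chlorine; the other joins C2 and C5. Each of C2 and C5 bears one hydrogen and is bonded to one carbonyl carbon. The carbonyl carbon on C2 is bonded in turn to the chlorine-bearing carbon, while the carbonyl carbon on C5 is bonded to the ring carbon that bears a hydrogen.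

The reaction takes place at C2 and C5, and the chlorine-bearing double bond stays as drawn. C6-C5 forms and O3-C2 forms in the same step, C5-C2 drops to a single bond, and C6-N7 is a double bond in the product; two bonds form, and none breaks. The product, `C[C:6]1=[N:7][O:3][C@H:2]2C(=O)C(Cl)=CC(=O)[C@@H:5]12`, has a new five-membered ring of C6, N7, O3, C2 and C5, which shares C2 and C5 with the original six-membered ring. The methyl group remains on C6. C2 now bears O3, its hydrogen and its carbonyl carbon, and C5 bears C6, its hydrogen and its carbonyl carbon. Both carbonyl groups remain in the six-membered ring, and the chlorine remains on its carbon, which is doubly bonded to the ring carbon bearing a hydrogen.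

For this reaction's class there is a card, counted over 54 reactions that we computed ourselves; as drawn, each is a 1,3-dipolar cycloaddition of a nitrile oxide to an alkene, and each has a path that joins its two ends; all of them pair a nitrile oxide with a doubly activated cyclic alkene; the card was counted without this reaction, of which the same holds. The level is ωB97M-V/def2-TZVP//B3LYP-D3(BJ)/def2-SVP in the gas phase, the energies are electronic, and a barrier counts from the separated molecules. Eight of ten barriers of the card lie between 5.1 kcal/mol and 12.6 kcal/mol; the median, 7.4 kcal/mol, is the estimate for this reaction. With each member left out in turn, the median of the others misses its barrier by 2.3 kcal/mol on the mean and comes within two kcal/mol for 56% of them. Computed for this reaction itself, the barrier is 7.6 kcal/mol. This barrier lies inside the span in which eight of ten of the card's barriers lie. The estimate is 0.2 kcal/mol too low; this miss is smaller than the card's mean error, 2.3 kcal/mol. At the saddle point, C6-C5 measures 2.11 Å to 2.24 Å in eight of ten of the card's reactions; the estimate, their median, is 2.16 Å, the calculated length 2.13 Å, 0.03 Å apart; O3-C2 measures 2.20 Å to 2.38 Å in eight of ten of the card's reactions; the estimate, their median, is 2.29 Å, the calculated length 2.23 Å, 0.06 Å apart. Which of the two forming bonds is the longer, the estimate has right: O3-C2. As judged by how far its bonds have changed, the saddle point is early.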